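`[N-:9]=[N+:7]=[O:2].C[C:4](C)=[CH:5]C1OCCO1>>C[C:4]1(C)[N:9]=[N:7][O:2][C@@H:5]1C1OCCO1`

`[N-:9]=[N+:7]=[O:2].COC[CH:5]=[C:4](C)C>>COC[C@@H:5]1[O:2][N:7]=[N:9][C:4]1(C)C`

The two reactions drawn here belong to one class: read from left to right, each is a 1,3-dipolar cycloaddition of nitrous oxide to an alkene.

The one change between the two structures is the group on C5. The 1,3-dioxolan-2-yl member has a saturated five-membered ring there, made of three carbons and two oxygens and tied to C5 through the ring carbon between the two oxygens. The methoxymethyl member has an open chain there: a methylene on C5, then an oxygen, then a methyl. The rest of the drawing is common to both. One partner is nitrous oxide, a chain of three atoms with N7 in the middle, N9 at one end and O2 at the other. The other partner is an alkene with a C4-C5 double bond; C4 bears two methyl groups, and C5 bears a hydrogen and the varied group. Two bonds form in each reaction: O2-C5 and N9-C4. No bond is drawn as breaking outright, while C5-C4 drops to a single bond and O2-N7 drops to a single bond. The varied group stands directly on a reacting atom, C5, the carbon of the new O2-C5 bond, and none of the group's own bonds changes as drawn. Each product is a five-membered ring of O2, N7, N9, C4 and C5, drawn with a double bond between N7 and N9, two methyl groups on C4, and the varied group on C5.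

All barriers here come from one level, B3LYP-D3(BJ)/def2-SVP, in the gas phase; the zero of both barriers is the separated molecules; one set of geometries, from B3LYP-D3(BJ)/def2-SVP, serves both kinds of energy, and the harmonic frequencies come from there too; no lower barrier is named where the two lie within 1.0 kcal/mol; 298.15 K and 1 atm, ideal gas, are the conditions of the free energies; from two separated molecules a barrier in free energy also counts the free motion that is lost when the two move as one at the saddle point, which the electronic energy leaves out.

The 1,3-dioxolan-2-yl member comes to a barrier of 22.2 kcal/mol in electronic energy, the methoxymethyl member to one of 23.5 kcal/mol: the two lie 1.3 kcal/mol apart, and the 1,3-dioxolan-2-yl member has the lower barrier.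

In free energy the barrier is 35.7 kcal/mol for the 1,3-dioxolan-2-yl member and 36.1 kcal/mol for the methoxymethyl member; with 0.4 kcal/mol between the two, the barriers are too close to call.

The barriers move by +13.5 kcal/mol for the 1,3-dioxolan-2-yl member and by +12.6 kcal/mol for the methoxymethyl member between electronic energy and free energy; the gap between the two, counted as the methoxymethyl member's barrier less the 1,3-dioxolan-2-yl member's, changes from +1.3 kcal/mol to +0.4 kcal/mol, by 0.9 kcal/mol.

Across 214 counted pairs of 201 reactions in this class, a barrier's move has a median size of 12.1 kcal/mol, a gap's move one of 0.3 kcal/mol, and eight of ten gaps move by no more than 0.7 kcal/mol; among the 120 pairs with a called gap in electronic energy the order is the same in free energy for 103, the other way round for none and too close to call for 17; the count takes in this pair too.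

Where a further pair of the class comes in, carry the gap over from electronic energy to free energy unchanged and allow 0.7 kcal/mol, which covers eight cases of ten; the barriers themselves move at least twice as far: 12.1 kcal/mol in the median against 0.3 kcal/mol; none of these numbers says how accurate the harmonic treatment is.

For this pair the gap's move is 0.9 kcal/mol: beyond the 0.7 kcal/mol that covers eight cases of ten; the pair's order, called in electronic energy, comes too close to call in free energy.

How often such an estimate holds was counted on some computed cases of the class; for further cases it may hold less often.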